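Student: How high does the calculation put the barrier for closing `C/[C:7](N)=[N:6]\[CH:9]=[CH:4]\O` to `CC1(N)N=CC1O`, and how close did a forecast made from the drawings alone come?

Tutor: Let us begin with what the forecaster had in front of it. It saw the two structures, the list of bonds that change, the method and the medium, and the questions to be answered. It saw no energy, no length and no bond order from the calculation.

The drawings themselves say this. In the open chain, C7 carries a methyl group and an amino group and is doubly bonded to N6. N6 is singly bonded to C9, and C9 is doubly bonded to C4, which carries the hydroxyl group. In the product C7-C4 forms as a new bond, and a ring of four atoms results. C7-N6 drops to a single bond, C9-N6 rises to a double bond, and C4-C9 drops to a single bond. With labels the step reads `C/[C:7](N)=[N:6]\[CH:9]=[CH:4]\O>>C[C:7]1(N)[N:6]=[CH:9][CH:4]1O`.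

The forecaster reasoned that the amino group and the hydroxyl group both feed electron density into the chain. It reasoned that the open form should therefore be stabilised by delocalisation along all four reacting atoms. Closing the ring would destroy that delocalisation, the forecaster argued, and would turn C7 into a saturated centre. The forecaster thought that the small ring would be costly as well, so that the closure should cost energy overall. From this it expected a transition state that looks like the product, with the two ends of the chain already turned toward each other. It expected the forming bond to be compressed for that reason, and it expected the barrier to lie above the energy of the reaction.

Now to the optimised saddle point, beginning with its geometry. The four reacting atoms lie in a ring there, and the structure has a single imaginary frequency of 476i cm-1. The calculation places C7-C4 at 2.07 Å at the transition state, against C7-C4 at 1.58 Å at the product end of the path. On this distance, the blind forecast of 2.05 Å for C7-C4 at the transition state came out 0.02 Å too short, which counts as a hit.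

Next comes the energy, and a convention is needed for it: what follows is electronic energy at ωB97M-V/def2-TZVP on geometries from B3LYP-D3(BJ)/def2-SVP in the gas phase wherever nothing else is named, with each barrier counted from the minimum at the reactant end of the path. The closure has an 11.9 kcal/mol reaction energy in electronic energy between the minima at the two ends of the path at ωB97M-V/def2-TZVP//B3LYP-D3(BJ)/def2-SVP in the gas phase. The climb to the saddle point comes out as a 34.6 kcal/mol barrier in electronic energy above the minimum at the reactant end of the path at ωB97M-V/def2-TZVP//B3LYP-D3(BJ)/def2-SVP in the gas phase. The blind forecast of 45.0 kcal/mol for the barrier in electronic energy above the minimum at the reactant end of the path at ωB97M-V/def2-TZVP//B3LYP-D3(BJ)/def2-SVP in the gas phase came out 10.4 kcal/mol too high.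

What remains is how far the bonds have come at that point. A word on definitions: the charges are IAO charges and the bond orders are of Wiberg's kind, in the IAO basis, at B3LYP-D3(BJ)/def2-SVP. The new bond shows a C7-C4 bond order of 0.47 at the transition state, and C7-C4 has covered 49% of the way to its product bond order. Around the ring the saddle point has a C4-C9 bond order of 1.25, a C9-N6 bond order of 1.61 and a C7-N6 bond order of 1.18. As for the course of the closure, the path has a single stage. For the place of the saddle point along it, the blind forecast that the transition state would be late does not hold: this is a central transition state.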